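Exam question: in the step `C[N:8]=[N+:9]=[N-:6].CC(=O)[N:3]=[C:1]=[S:5]>>CC(=O)/[N:3]=[c:1]1/[n:8](C)[n:9][n:6][s:5]1`, which bonds change, how far have they come at the transition state, how high is the barrier and where does the step end?

Of the two molecules, partner A is `C[N:8]=[N+:9]=[N-:6]`, which bears N6, N8 and N9, and partner B is `CC(=O)[N:3]=[C:1]=[S:5]`, which bears C1, N3 and S5. A methyl group sits on N8, at one end of the azide chain. N9 in the middle bears the formal positive charge, and the bare terminal N6 bears the formal negative one. In partner B, C1 stands between N3 and S5, and an acetyl group sits on N3. Two bonds form: N8-C1 and N6-S5. The product carries a five-membered ring, with the acetyl-bearing nitrogen outside it. C1-S5 and N8-N9 each drop to a single bond, and N3 stays on C1.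

As drawn, from left to right, this step is a 1,3-dipolar cycloaddition of an organic azide to an isothiocyanate. This way round at the carbon-sulfur double bond is one of several ways in which these two partners could add: at either double bond of the isothiocyanate group, and either way round at each; calculation alone does not settle which way such partners take in an experiment.

Three questions are open. Which of the two new bonds has come further at the saddle point? Where does that point lie between the two ends? Which partner gives electrons?

Bond orders are Wiberg bond orders in the IAO basis and charges are IAO charges, at B3LYP-D3(BJ)/def2-SVP. The optimised saddle structure has lengths of 1.87 Å for N8-C1 and 2.74 Å for N6-S5 at the transition state. The same two bonds in the ring stand as N8-C1 at 1.39 Å at the product end of the path and N6-S5 at 1.75 Å. The forming bonds carry an N8-C1 bond order of 0.46 at the transition state and an N6-S5 bond order of 0.20. Inside partner B, the structure has a C1-S5 bond order of 1.61 and an N3-C1 bond order of 1.77. On the first question, at the transition state, N6-S5 is less advanced than N8-C1: N8-C1 has covered 41% of the way to its product bond order at the transition state, and N6-S5 has covered 20% of the way to its product bond order. The two forming bonds have made 30% of their change in bond order on average, and the saddle point is early. Along the whole route, the path has a single stage.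

As for the electrons, partner A has given up 0.27 e of charge at the transition state, and partner B has taken up 0.27 e of charge at the transition state. Of the two frontier pairings, the gap from the HOMO of partner B to the LUMO of partner A at B3LYP-D3(BJ)/def2-SVP, 6.7 eV, is larger than the gap from the HOMO of partner A to the LUMO of partner B at B3LYP-D3(BJ)/def2-SVP, 5.1 eV.

Now the energies. The level is PBE0-D3(BJ)/def2-SVP//B3LYP-D3(BJ)/def2-SVP in the gas phase, the energies are given in free energy (harmonic, 1 atm) and a barrier is counted from the separated molecules, unless something else is named. The calculation gives a 25.3 kcal/mol barrier at PBE0-D3(BJ)/def2-SVP//B3LYP-D3(BJ)/def2-SVP in the gas phase, in free energy (harmonic, 1 atm), above the separated molecules.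

What does it cost to bend each partner into shape, and what comes back from their contact? The 10.5 kcal/mol of electronic energy to distort partner A, the 19.9 kcal/mol of electronic energy to distort partner B and the electronic interaction energy of -16.0 kcal/mol between them add up to the barrier of 14.4 kcal/mol in electronic energy above the separated molecules at B3LYP-D3(BJ)/def2-SVP in the gas phase.

Where does the step end? The product side stands at a reaction energy of -18.5 kcal/mol at PBE0-D3(BJ)/def2-SVP//B3LYP-D3(BJ)/def2-SVP in the gas phase, in free energy (harmonic, 1 atm), between the separate, relaxed molecules of the two sides.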